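`FC(F)(F)/[CH:4]=[CH:2]/[CH:3]=[CH2:5].O=C1C=CC(=O)[CH:9]=[C:1]1F`

How far does the barrier of this cycloaddition shift when the group on C4 of the diene is changed, and what shifts along with it?

Good question, and the place to begin is the drawing, where each reacting atom carries something you can name. Here are the two molecules of the trifluoromethyl member, the diene `FC(F)(F)/[CH:4]=[CH:2]/[CH:3]=[CH2:5]` and the quinone `O=C1C=CC(=O)[CH:9]=[C:1]1F`. On the quinone, C1 bears a fluorine and C9 bears a hydrogen, and each of these two atoms is bonded to a carbonyl carbon. On the diene, C5 is a bare methylene end, C2 and C3 are the inner carbons, and C4 at the other end bears a hydrogen and the group that varies.

Now put them together: `FC(F)(F)/[CH:4]=[CH:2]/[CH:3]=[CH2:5].O=C1C=CC(=O)[CH:9]=[C:1]1F>>O=C1C=CC(=O)[C@@H:9]2[C@@H:4](C(F)(F)F)[CH:2]=[CH:3][CH2:5][C@:1]12F`. Two bonds form, C5-C1 and C4-C9, and the reacting atoms make up a ring of six atoms. Inside that ring C3-C2 rises to a double bond, while C5-C3 drops to a single bond, C2-C4 drops to a single bond and C1-C9 drops to a single bond. The fluorine stays on C1, the varying group stays on C4, and the new ring is fused to the old one at C1 and C9. Both carbonyl groups and the other double bond of the quinone ring appear unchanged in the product.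

The four members share all of this. Only the group on C4 differs. Besides the trifluoromethyl diene already drawn, there are the methyl diene `[CH2:5]=[CH:3]/[CH:2]=[CH:4]/C`, the bromo diene `[CH2:5]=[CH:3]/[CH:2]=[CH:4]/Br` and the fluoro diene `[CH2:5]=[CH:3]/[CH:2]=[CH:4]/F`. They pair up as drawn. In the methyl and trifluoromethyl members a carbon atom is bonded to C4, with three hydrogens on it in one case and three fluorines in the other. In the bromo and fluoro members a halogen atom is bonded directly to C4. Every change sits on that one atom, while C5 and the whole quinone are identical from member to member.

Here is what a forecaster reasoned from the structures alone. The forecaster reasoned that the two carbonyl groups would make the quinone strongly electron-poor. The barrier should then depend mainly on how electron-rich the diene would be. The forecaster expected that the methyl group would act as a plain compact donor and give the lowest barrier. The forecaster thought that bromine would come second because a polarizable end of the diene should ease charge transfer toward the quinone. The forecaster judged that fluorine would withdraw strongly and donate only modestly, which would put that diene third. The trifluoromethyl group should deactivate the diene most because it would withdraw strongly and donate nothing, and the forecaster expected that this member would have the highest barrier.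

One convention before any energy appears: what follows is electronic energy at ωB97M-V/def2-TZVP on geometries from B3LYP-D3(BJ)/def2-SVP in the gas phase wherever nothing else is named, with each barrier counted from the separated molecules. The members are compared by their exo transition states, and the endo ones are left out.

Now to the barriers. The blind forecast that the barriers would rise in the order the methyl member, the bromo member, the fluoro member and the trifluoromethyl member holds as far as the calculation tells them apart: in rising order of the barrier in electronic energy above the separated molecules at ωB97M-V/def2-TZVP//B3LYP-D3(BJ)/def2-SVP in the gas phase: the methyl member, 15.6 kcal/mol; the fluoro member, 18.3 kcal/mol, and the bromo member, 19.1 kcal/mol, about the same; the trifluoromethyl member, 21.6 kcal/mol. The calculation gives a range of 6.0 kcal/mol between the lowest and the highest value of the barrier in electronic energy above the separated molecules at ωB97M-V/def2-TZVP//B3LYP-D3(BJ)/def2-SVP in the gas phase in the series.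

Which other quantity moves from member to member along with that spread? Take one at a time. Begin with the energy of the whole step, from the separate molecules to the product. In rising order of the reaction energy in electronic energy between the separate, relaxed molecules of the two sides at ωB97M-V/def2-TZVP//B3LYP-D3(BJ)/def2-SVP in the gas phase: the methyl member, -45.0 kcal/mol, and the bromo member, -44.8 kcal/mol, and the fluoro member, -44.5 kcal/mol, and the trifluoromethyl member, -44.4 kcal/mol, about the same.

Then look at the transition state, at the new bond on the side of C5, the end with no group on it. In rising order of the length of C5-C1 at the transition state: the methyl member, 2.11 Å, and the bromo member, 2.14 Å, about the same; the fluoro member, 2.18 Å, and the trifluoromethyl member, 2.19 Å, about the same. Does this distance go along with the barrier?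

Among the four members, in every pair that differs in both, the lower barrier in electronic energy above the separated molecules at ωB97M-V/def2-TZVP//B3LYP-D3(BJ)/def2-SVP in the gas phase goes with the shorter C5-C1 distance at the transition state; in two further pairs the barrier differs though that distance does not.

The other new bond is C4-C9, the one that touches the varying group. In the optimised structures we meet C4-C9 at 2.29 Å at the transition state of the trifluoromethyl member and C4-C9 at 2.36 Å at the transition state of the methyl member. Beside them stand C4-C9 at 2.32 Å at the transition state of the bromo member and C4-C9 at 2.28 Å at the transition state of the fluoro member.

A final quantity takes one convention: bond orders are Wiberg bond orders in the IAO basis, at B3LYP-D3(BJ)/def2-SVP. With that in hand, how far has each new bond come at the transition state? C5-C1 has covered 36% of the way to its product bond order at the transition state of the trifluoromethyl member, and C4-C9 has covered 35% of the way to its product bond order. At the transition state of the trifluoromethyl member, C5-C1 and C4-C9 are about equally far along.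

Turn now to the methyl member. C5-C1 has covered 42% of the way to its product bond order at the transition state of the methyl member, and C4-C9 has covered 31% of the way to its product bond order.

The bromo diene comes next. C5-C1 has covered 40% of the way to its product bond order at the transition state of the bromo member, and C4-C9 has covered 32% of the way to its product bond order.

That leaves the fluoro diene. C5-C1 has covered 37% of the way to its product bond order at the transition state of the fluoro member, and C4-C9 has covered 32% of the way to its product bond order.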